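`C[C:3]#[N+:2][N-:7][CH:1]=[O:8]`

Which bonds change between the labelled atoms of this step, and what margin belongs on its barrier for a further step of its class?

C3 carries a methyl group and N7 carries a formyl group, made up of C1, its hydrogen and O8, in `C[C:3]#[N+:2][N-:7][CH:1]=[O:8]>>C[c:3]1[n:2][n:7][cH:1][o:8]1`. The step drawn here, read from left to right, is a ring closure of an N-acyl nitrile imine to a 1,3,4-oxadiazole.

The reactant is an open chain. C3 is triple-bonded to N2, which bears the positive formal charge, and N2 is singly bonded to N7, which bears the negative formal charge. C1 is singly bonded to N7 and double-bonded to O8. The new bond is C3-O8, which closes a five-membered ring of C3, N2, N7, C1 and O8. C3-N2 drops from a triple to a double bond. C1-O8 drops to a single bond. N7-C1 rises to a double bond. The product is drawn with no formal charges.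

All barriers rest on electronic energies from B3LYP-D3(BJ)/def2-SVP; no structure was relaxed in a solvent model: each such model acts on the gas-phase geometries as they are; barriers are heights above the reactant at its lowest located minimum. This step has a barrier of 7.0 kcal/mol in the gas phase and one of 8.3 kcal/mol in a conductor-like polarizable continuum model of acetonitrile; the shift with the change of medium is +1.3 kcal/mol. With 134 steps of this class counted, the median shift of the barrier is +1.5 kcal/mol; eight of ten lie between +0.6 kcal/mol and +1.9 kcal/mol; this step is one of the counted; it lies within that span. Where a further step of this class comes in, the estimate of the barrier in the conductor-like model of acetonitrile is the value in the gas phase plus 1.5 kcal/mol; that estimate has a margin of 0.9 kcal/mol, the farthest that the span runs from its median; that margin is on the change of medium alone; the margin of this class is larger than half of its median shift (0.9 kcal/mol against 1.5 kcal/mol): in eight of ten counted steps the barrier shifts the same way, by +0.6 kcal/mol at one end and +1.9 kcal/mol at the other. On the present step 7.0 kcal/mol plus 1.5 kcal/mol comes out at 8.5 kcal/mol, and the calculation in the conductor-like model of acetonitrile has 8.3 kcal/mol; the two lie 0.2 kcal/mol apart, inside the margin; the barrier in the gas phase, left as it is, lies 1.3 kcal/mol from the value computed in the conductor-like model of acetonitrile.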